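Look first at what sits on the reacting atoms in the drawing: `C/[CH:7]=[CH:2]\O.C=[C:5](C)[NH:1]N>>C=[C:5](C)[C@@H:2](O)[C@@H:7](C)[NH:1]N`. A carbon-carbon bond forms, a carbon-nitrogen bond forms, a carbon-nitrogen bond breaks and a carbon-carbon double bond becomes a single bond: this pattern the step shares with the other members of its class, steps that start from two molecules, all from a public data set, all recomputed alike. Membership goes by the changing bonds and by which of them share an atom, not by what else the molecules bear; the largest member has 10 non-hydrogen atoms.

One molecule, `C/[CH:7]=[CH:2]\O`, is an enol with a chain of three carbons. C2 carries the hydroxyl group and one hydrogen, C7 carries a methyl group and one hydrogen, and C2-C7 is the double bond, with methyl and hydroxyl drawn on the same side of it. The other molecule, `C=[C:5](C)[NH:1]N`, is a hydrazine with an alkenyl group on one nitrogen. N1 carries one hydrogen and a terminal amino group and is bonded to C5. C5 carries a methyl group and a methylene end joined to it by a double bond.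

N1-C5 breaks. C5-C2 forms, joining the alkenyl carbon to the hydroxyl-bearing carbon. N1-C7 forms, joining the nitrogen to the methyl-bearing carbon. C2-C7 drops to a single bond. At the saddle point, C5, C2, C7 and N1 make a ring of four atoms. In the product, `C=[C:5](C)[C@@H:2](O)[C@@H:7](C)[NH:1]N`, C2 and C7 are new stereocentres: C2 now bears the hydroxyl group, one hydrogen and C5, and C7 now bears the methyl group, one hydrogen and N1.

On geometries from B3LYP-D3(BJ)/def2-SVP throughout: electronic energies in the gas phase, with barriers from the separated molecules. 64.6 kcal/mol at B3LYP-D3(BJ)/def2-SVP, 69.8 kcal/mol at ωB97M-V/def2-TZVP: this step's barrier moves by +5.2 kcal/mol between the two. For that change the class's median is +3.7 kcal/mol over 217 steps computed alike; eight of ten lie between +2.1 kcal/mol and +5.5 kcal/mol; this step lies inside that span. Add the class's median to a barrier at B3LYP-D3(BJ)/def2-SVP: in eight of ten or more of these steps the sum lay within 1.8 kcal/mol of the barrier at ωB97M-V/def2-TZVP; on a next step of the class allow for as much. Taken as it is, this step's barrier at B3LYP-D3(BJ)/def2-SVP misses the one at ωB97M-V/def2-TZVP by 5.2 kcal/mol; the class's median added gives a sum of 68.3 kcal/mol, 1.5 kcal/mol away: within the allowance. This step is itself among the 217 steps counted.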